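What the forecaster could see was the drawn step, `c1c(OC)ccc(c1)C[N:6](CCC[CH2:4][Br:5])[C@@H]1[C@H](CCC1)C(NCc1sc(-c2cccs2)cc1)=O>>N(C([C@@H]1[C@@H]([N+:6]2(Cc3ccc(cc3)OC)CCC[CH2:4]2)CCC1)=O)Cc1ccc(-c2sccc2)s1.[Br-:5]`, along with the bonds that change, the level, the medium and the question put to it. It saw no number of the calculation. In kind, the step is a ring closure in which an amine drives out bromide from its own chain. In the reactant N6 carries three carbon groups: the methylene of the methoxybenzyl group, a carbon of the cyclopentane ring and a butyl chain whose terminal carbon C4 bears Br5. The neighbouring ring carbon bears a secondary amide. N6-C4 forms and C4-Br5 breaks. The product has a five-membered ring with a formal positive charge on its nitrogen, and bromide appears as a separate anion.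

The forecaster reasoned that charge would be created between a neutral reactant and an ion pair. It judged that this separation would be costly in the gas phase. It expected a late, strongly polarized transition state, with C4-Br5 well stretched and N6-C4 largely formed. It reasoned that three features should bring the barrier below the reference set by simple amines in the gas phase. Those features should be the closure within one molecule, the more substituted amine and the reach of the amide hydrogen to the departing bromide. The forecaster pictured that hydrogen stabilizing the charge developing on bromide. It reasoned that this stabilization should slightly moderate the lateness of the transition state.

Coordinates and energies come from a neural network potential named OrbMol v2. Counting starts at the path's first minimum, with gas-phase free energy (1 atm, 298 K, Grimme's treatment of low modes). In the reactant the calculation places C4-Br5 at 1.96 Å at the reactant end. The optimised saddle point shows C4-Br5 measuring 2.47 Å in the transition state, and the forecast of 2.55 Å for C4-Br5 is 0.08 Å longer than the calculated value. Its other changing bond appears as N6-C4 at 2.08 Å in the transition state; the forecast of 2.05 Å for N6-C4 is 0.03 Å shorter than the calculated value. The product has N6-C4 at 1.52 Å at the product end.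

Wiberg bond orders come from GFN2-xTB. The saddle point carries an N6-C4 bond order of 0.30 at the transition state, beside a C4-Br5 bond order of 0.57. By these bond orders the transition state lies earlier than the forecaster expected, with N6-C4 less fully formed. Turning to the energies of the step, the calculation yields a reaction energy of -7.6 kcal/mol, between the path's two minima, the products lying together as an ion pair. It assigns the step a barrier of 25.7 kcal/mol; the blind guess of 22.0 kcal/mol for the barrier lies 3.7 kcal/mol under the calculated value. The path began from one initial conformer. The potential was trained to match ωB97M-V/def2-TZVPD.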